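Which bonds have to be made and broken in `C1CC1[C:8]#[N+:7][O-:2].CC[C:6]#[C:3]C>>CC[c:6]1[o:2][n:7][c:8](C2CC2)[c:3]1C`? The bonds that form are C8-C3 and O2-C6. The triple bonds C8-N7 and C3-C6 of the two reactants become ring bonds of the product.

The step drawn here, read from left to right, is a 1,3-dipolar cycloaddition of a nitrile oxide to an alkyne.

What are the two molecules? In `[O-:2][N+:7]#[C:8]C1CC1`, C8 carries a cyclopropyl ring and is bonded to N7, which bears a formal positive charge. N7 also holds O2, which bears a formal negative charge. In `C[C:3]#[C:6]CC`, C3 carries a methyl group and C6 an ethyl group.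

Which end meets which? The labels put O2 on the ethyl-bearing carbon and C8 on the methyl-bearing carbon.

What is new in `CC[c:6]1[o:2][n:7][c:8](C2CC2)[c:3]1C`? A five-membered ring of O2, N7, C8, C3 and C6 has closed, and it carries no formal charge. O2 now lies between N7 and C6, and C3 between C8 and C6, with its methyl group as the third neighbour.

Gas phase, electronic energies, barriers from the separated molecules; the geometries come from B3LYP-D3(BJ)/def2-SVP. 12.1 kcal/mol at B3LYP-D3(BJ)/def2-SVP, 14.8 kcal/mol at B3LYP-D3(BJ)/def2-TZVP: this step's barrier moves by +2.7 kcal/mol between the two. Of its class 138 steps are computed alike: for them that move has a median of +2.8 kcal/mol, and eight of ten lie between +2.1 kcal/mol and +3.7 kcal/mol: this step lies inside that span. For a next step computed alike expect the barrier at B3LYP-D3(BJ)/def2-TZVP within 0.9 kcal/mol of its barrier at B3LYP-D3(BJ)/def2-SVP plus the class's median: of the steps counted, eight of ten or more bear that out. Taken as it is, this step's barrier at B3LYP-D3(BJ)/def2-SVP misses the one at B3LYP-D3(BJ)/def2-TZVP by 2.7 kcal/mol; with the median added the sum reads 14.9 kcal/mol and misses by 0.1 kcal/mol: within the allowance. This step is not among the 138 steps counted.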